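Student: How close can somebody come to the barrier and the transition-state geometry of this cycloaddition from the drawn structures alone?

Let us begin with what the forecaster had in front of it. It saw the two reactants, the product, the list of bonds that change, and the method that was to be used. It saw no energy, no distance and no bond order from the calculation. The whole reaction, with labels on the reacting atoms, is `C=C/C=C/[c:8]1o[cH:2][cH:5][cH:3]1.C=C[CH:6]=[O:9]>>C=C/C=C/[C@:8]12O[C@H:2]([CH:5]=[CH:3]1)[O:9][C@@H:6]2C=C`. To fix the names, partner A is `C=C/C=C/[c:8]1[cH:3][cH:5][cH:2]o1`, which bears C2, C3, C5 and C8, and partner B is `C=C[CH:6]=[O:9]`, which bears C6 and O9.

Reading the drawing is free to anyone. C2 and C8 are the two ring carbons next to the ring oxygen of partner A. C8 also carries the butadienyl chain. In partner B, C6 is the carbonyl carbon and O9 the carbonyl oxygen, and C6 carries a vinyl group. Two bonds form: C8-C6 forms, and C2-O9 forms. The old ring oxygen ends up as a bridge of one atom between C2 and C8 in the bicyclic product. At the transition state the reacting atoms form a ring of six atoms, and the path treated is the endo one.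

Now the reasoning toward the guesses. The forecaster expected a high barrier on two grounds. It reasoned that the five-membered ring would have to give up the stabilisation of its cyclic conjugation. It thought also that a carbonyl group should be a poor two-atom partner, since a strong double bond would be traded for a weak single bond at C2. The forecaster judged that the butadienyl chain would ease matters only slightly. On the geometry, the forecaster argued that the carbonyl carbon should be the electrophilic end, so that the carbon-carbon contact would be the shorter of the two. The carbon-oxygen contact was expected to stay long until charge had redistributed. The forecaster assumed that the bridged product would be no more stable than the reactants, and it concluded that the transition state should be central.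

With that said, we can turn to the optimised saddle point, starting with the carbon-carbon contact. The structure has a C8-C6 distance of 2.07 Å at the transition state. On this distance, the forecast of 2.05 Å for C8-C6 is 0.02 Å shorter than the calculated value and counts as a hit. The other contact comes next: the same structure shows a C2-O9 distance of 1.69 Å. The forecast of 2.25 Å for C2-O9 is 0.56 Å longer than the calculated value. The guess that the carbon-carbon contact would be the shorter of the two did not hold. For scale, the path ends with a C8-C6 distance of 1.60 Å at the product end of the path and a C2-O9 distance of 1.45 Å.

Distances of unlike bonds are awkward to set side by side, and bond orders help here. A word on definitions: by bond order is meant the Wiberg bond order in the IAO basis, by charge the IAO charge, at B3LYP-D3(BJ)/def2-SVP. In these terms, C8-C6 stands at 51% of its change in bond order at the transition state, and C2-O9 stands at 67% of its change in bond order. Averaged over both, the two forming bonds have made 59% of their change in bond order on average. As for where the saddle point lies along the path, the blind forecast that the transition state would be central holds: this is a central transition state.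

The energy is the remaining question. The convention is this: barriers are counted from the separated molecules; unless something else is named they are given in electronic energy, in the gas phase, at ωB97M-V/def2-TZVP//B3LYP-D3(BJ)/def2-SVP. It helps to see what the climb consists of, and the geometry level allows that split: the 35.5 kcal/mol of electronic energy to distort partner A, the 15.8 kcal/mol of electronic energy to distort partner B and the electronic interaction energy of -24.0 kcal/mol between them add up to the barrier of 27.3 kcal/mol in electronic energy above the separated molecules at B3LYP-D3(BJ)/def2-SVP in the gas phase. Between the two partners, the electronic distortion energy of partner A at B3LYP-D3(BJ)/def2-SVP in the gas phase, 35.5 kcal/mol, is larger than that of partner B, 15.8 kcal/mol. For the product side the calculation finds a reaction energy in electronic energy between the separate, relaxed molecules of the two sides at ωB97M-V/def2-TZVP//B3LYP-D3(BJ)/def2-SVP in the gas phase that comes to 7.9 kcal/mol. The refined single-point energies on the same geometries yield a barrier of 27.5 kcal/mol in electronic energy above the separated molecules at ωB97M-V/def2-TZVP//B3LYP-D3(BJ)/def2-SVP in the gas phase. Set against that number, the blind forecast of 28.0 kcal/mol for the barrier in electronic energy above the separated molecules at ωB97M-V/def2-TZVP//B3LYP-D3(BJ)/def2-SVP in the gas phase lies 0.5 kcal/mol over the calculated value and counts as a hit.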